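`CC/[CH:6]=[N+:1](/C)[CH2-:8].CC[C:7]#[CH:9]`

Each of the four dipoles carries a methyl group on N1, a bare methylene end at C8, and at C6, the carbon drawn double-bonded to N1, the group that varies. In the ethyl member the azomethine ylide is `[CH2-:8]/[N+:1](C)=[CH:6]\CC`, with a formal positive charge on N1 and a formal negative charge on C8. Its partner in all four reactions is the terminal alkyne `[CH:9]#[C:7]CC`, whose end carbon C9 bears a hydrogen and whose inner carbon C7 bears an ethyl group. The reaction as drawn for the ethyl member is `CC/[CH:6]=[N+:1](/C)[CH2-:8].CC[C:7]#[CH:9]>>CC[C@@H:6]1[N:1](C)[CH2:8][C:7](CC)=[CH:9]1`.

Two bonds form, C6-C9 and C8-C7, and a ring of five atoms closes, running N1, C6, C9, C7, C8. The product is neutral as drawn. N1 keeps its methyl group, C6 keeps its hydrogen and its varied group, and the triple bond between C9 and C7 is drawn as the double bond of the ring. In the drawing of the ethyl member, C6-N1 drops to a single bond. The same connections are made in all four reactions, with C6 always joined to the end carbon of the alkyne and C8 to the inner one.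

The members differ only in what is bonded to C6, directly at the place where C6-C9 forms. The isopropyl member has the dipole `[CH2-:8]/[N+:1](C)=[CH:6]\C(C)C`, the acetyl member `[CH2-:8]/[N+:1](C)=[CH:6]\[C:4](C)=O` and the vinyl member `C=C/[CH:6]=[N+:1](\[CH2-:8])C`. As drawn, they fall into two pairs. In the ethyl and isopropyl members the atom bonded to C6 is a saturated carbon, unbranched in the first case and branched in the second. In the vinyl and acetyl members that atom carries a double bond of its own, standing directly beside the C6-N1 double bond of the dipole. For the vinyl member this double bond joins two carbons, and for the acetyl member it joins the carbonyl carbon C4 to oxygen. At the transition state the reacting atoms of the ethyl, isopropyl and vinyl members form a ring of five atoms. The transition state of the acetyl member is s-cis, with the oxygen of the carbonyl group on the same side of its bond to C6 as the double bond C6-N1.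

From the structures alone, the forecaster reasoned that the dipole would have to supply the reactivity, since the alkyne was the same in every member. It expected that the ethyl member would have the lowest barrier, since a plain alkyl group should leave the dipole reactive and undistorted. The isopropyl group was thought to act electronically like the ethyl group. The forecaster reasoned that the branched group would have to be pushed out of the way as C6 bends, and it expected a barrier just above that of the ethyl member. The vinyl and acetyl groups were thought to conjugate with the flat ylide. The forecaster argued that this delocalization would be largely lost in the transition state, and it expected a penalty for both. The forecaster judged that the penalty would be moderate for the vinyl group, which should raise the filled orbital of the dipole. It expected that the acetyl group would pull density off C6 and stabilize the reactant strongly, and that this member would have the highest barrier.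

For the numbers that follow, unless something else is named, an energy here is an electronic energy at ωB97M-V/def2-TZVP on geometries from B3LYP-D3(BJ)/def2-SVP in the gas phase and a barrier is counted from the separated molecules. On the sequence of the four barriers, the blind forecast that the barriers would rise in the order the ethyl member, the isopropyl member, the vinyl member and the acetyl member does not hold: in rising order of the barrier in electronic energy above the separated molecules at ωB97M-V/def2-TZVP//B3LYP-D3(BJ)/def2-SVP in the gas phase: the isopropyl member, 1.5 kcal/mol; the vinyl member, 2.8 kcal/mol, and the ethyl member, 3.0 kcal/mol, about the same; the acetyl member, 7.5 kcal/mol. The calculation places the four members across a range of 6.0 kcal/mol between the lowest and the highest value of the barrier in electronic energy above the separated molecules at ωB97M-V/def2-TZVP//B3LYP-D3(BJ)/def2-SVP in the gas phase in the series. A second measure of the series is a range of 5.4 kcal/mol between the lowest and the highest value of the barrier in electronic energy above the separated molecules at B3LYP-D3(BJ)/def2-SVP in the gas phase in the series. Within it stands a barrier of -1.0 kcal/mol in electronic energy above the separated molecules at B3LYP-D3(BJ)/def2-SVP in the gas phase for the isopropyl member. Beside it in that same measure stands a barrier of 4.4 kcal/mol in electronic energy above the separated molecules at B3LYP-D3(BJ)/def2-SVP in the gas phase for the acetyl member.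

Which other quantity changes from member to member along with these barriers? The first candidate is the energy of the whole reaction. In rising order of the reaction energy in electronic energy between the separate, relaxed molecules of the two sides at ωB97M-V/def2-TZVP//B3LYP-D3(BJ)/def2-SVP in the gas phase: the isopropyl member, -86.8 kcal/mol; the ethyl member, -85.5 kcal/mol; the vinyl member, -81.7 kcal/mol; the acetyl member, -71.0 kcal/mol. Does the reaction energy go along with the barrier here?

Among the four members, in every pair that differs in both, the lower barrier in electronic energy above the separated molecules at ωB97M-V/def2-TZVP//B3LYP-D3(BJ)/def2-SVP in the gas phase goes with the lower reaction energy between the separate, relaxed molecules of the two sides.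

Now the length of the forming bond C8-C7, at the end of the dipole away from the varied group. In rising order of the length of C8-C7 at the transition state: the acetyl member, 2.28 Å; the vinyl member, 2.35 Å; the isopropyl member, 2.50 Å, and the ethyl member, 2.51 Å, about the same. Does that distance go along with the barrier?

Among the four members, in every pair that differs in both, the lower barrier in electronic energy above the separated molecules at ωB97M-V/def2-TZVP//B3LYP-D3(BJ)/def2-SVP in the gas phase goes with the longer C8-C7 distance at the transition state; in one further pair the barrier differs though that distance does not.

From this point on, bond orders are Wiberg bond orders in the IAO basis, at B3LYP-D3(BJ)/def2-SVP. Where on the path do the four transition states stand? The transition state is early in all four members. The two forming bonds have made 19% of their change in bond order on average at the transition state of the ethyl member, and the two forming bonds have made 19% of their change in bond order on average at the transition state of the isopropyl member. The two forming bonds have made 22% of their change in bond order on average at the transition state of the vinyl member, and the two forming bonds have made 24% of their change in bond order on average at the transition state of the acetyl member.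

How evenly do the two forming bonds change? In rising order of the synchronicity at the transition state: the acetyl member, 0.84, and the vinyl member, 0.88, about the same; the isopropyl member, 0.99, and the ethyl member, 1.00, about the same. At the transition state of the ethyl member, C8-C7 and C6-C9 are about equally far along, and C8-C7 and C6-C9 are about equally far along at the transition state of the isopropyl member. The two members with a double bond beside C6 are given bond by bond. C6-C9 has made 19% of its change in bond order at the transition state of the vinyl member, and C8-C7 has made 24% of its change in bond order. C6-C9 has made 21% of its change in bond order at the transition state of the acetyl member, and C8-C7 has made 28% of its change in bond order.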